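`C[C:7]#[N+:4][CH2-:6].C[C:9]#[C:3]c1cccnc1>>C[C:7]1=[N:4][CH2:6][C:3](c2cccnc2)=[C:9]1C`

`[CH:7]#[N+:4][CH2-:6].C[C:9]#[C:3]c1cccnc1>>C[C:9]1=[C:3](c2cccnc2)[CH2:6][N:4]=[CH:7]1`

The two reactions shown share their class: either one, taken from left to right as drawn, is a 1,3-dipolar cycloaddition of a nitrile ylide to an alkyne.

The methyl member and the hydrogen member start from the same alkyne: a pyridine ring joined to C3 of the triple bond C9-C3, with a methyl group on C9 in each. Beside this alkyne, the left-hand side of each reaction holds a nitrile ylide, the chain C7, N4, C6. C7 carries the triple bond to nitrogen, N4 bears a positive charge, and the methylene carbon C6 bears a negative charge. The right-hand side of each reaction is one uncharged molecule with a five-membered ring. That ring runs from C7 through N4, C6, C3 and C9 back to C7. Two bonds are new on the right: C7-C9 and C6-C3. As drawn, no bond is gone outright: C9-C3 drops to a double bond, the carbon-nitrogen triple bond stands as a double bond in the ring, and the charges on N4 and C6 are gone. The one group that is changed sits on C7: a methyl group in the methyl member, a hydrogen atom in the hydrogen member. C7 is an atom whose bonds change, and the group stands directly on it on both sides: at the end of the ylide chain on the left, and on the ring carbon bonded to N4 and C9 on the right.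

What is compared throughout is the reaction energy at B3LYP-D3(BJ)/def2-SVP in the gas phase; the four numbers rest on the structures optimised at B3LYP-D3(BJ)/def2-SVP, on which the harmonic frequencies are computed at the same level; reaction energies are ranked with their signs, the more negative being the lower, and not ranked at 1.0 kcal/mol or less apart; right-hand side less left-hand side, taken between the separate, relaxed molecules of the two sides: that is either member's reaction energy; in the free energies the temperature is 298.15 K and each molecule is an ideal gas at 1 atm; where two molecules become one, the free motion of two is traded for vibration in one, and the entropy so lost puts the reaction energy in free energy above the electronic one.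

In electronic energy the reaction energy of the methyl member is -90.7 kcal/mol and that of the hydrogen member -89.5 kcal/mol; the difference comes to 1.2 kcal/mol, and the lower value belongs to the methyl member.

Taken in free energy, the reaction energy is -69.6 kcal/mol in the methyl member's case and -69.3 kcal/mol in the hydrogen member's; with a difference of 0.3 kcal/mol no lower member is named.

The difference, the hydrogen member's reaction energy less the methyl member's, is itself a reaction energy: that of a formal exchange, the hydrogen member's reaction run forwards and the methyl member's run backwards.

On going from electronic energy to free energy the reaction energy of the methyl member shifts by +21.1 kcal/mol, the one of the hydrogen member by +20.2 kcal/mol; the difference was +1.2 kcal/mol and becomes +0.3 kcal/mol: a change of 0.9 kcal/mol.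

From 305 reactions of this class 330 pairs were formed and counted: by size, reaction energies shift by 19.2 kcal/mol in the median and differences change by 0.4 kcal/mol; eight in ten differences change by no more than 0.8 kcal/mol; of 193 pairs with a lower member in electronic energy, that member is still the lower in free energy in 169, the other one in none, and the call is too close in 24; this pair was itself counted for the class.

For one more pair from the class, the difference in electronic energy serves as the estimate in free energy, to within 0.8 kcal/mol eight times out of ten; the ranking is kept in 169 of 193 ranked pairs; for a single reaction energy the median shift is 19.2 kcal/mol: at least twice a difference's 0.4 kcal/mol; the accuracy of the harmonic treatment is not what these counts test.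

This pair's own difference changes by 0.9 kcal/mol between the two settings, outside the rule's 0.8 kcal/mol; the ranking that can be given in electronic energy, with the methyl member lower, is too close to call in free energy.

How often such an estimate holds was counted on some computed cases of the class; for further cases it may hold less often.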